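One bond has to be made in `COC(=O)[C:1](/[CH:8]=[N:4]/C(OC)OC)=[N+:7]=[N-:9]>>COC(=O)[c:1]1[cH:8][n:4](C(OC)OC)[n:9][n:7]1`, N4-N9, and none is drawn as broken.

The step drawn here, read from left to right, is a ring closure of an alpha-diazoimine to a 1,2,3-triazole.

The reactant is an open chain of five atoms: N9, N7, C1, C8 and N4. C1 is the diazo carbon; it carries the methyl ester group and is double-bonded to N7, which bears the formal positive charge. N7 is double-bonded to the terminal N9, which bears the formal negative charge. C1 is singly bonded to C8, a carbon with one hydrogen, and C8 is double-bonded to the imine nitrogen N4, which carries the dimethoxymethyl group. The product `COC(=O)[c:1]1[cH:8][n:4](C(OC)OC)[n:9][n:7]1` has a new five-membered ring, closed by N4-N9, and no formal charges. In it, C8-C1 gains double-bond character, and N4-C8 and C1-N7 each drop to a single bond. N4 now bears the dimethoxymethyl group, C8 and N9, while N9 is bonded to N4 and N7.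

Gas phase, electronic energies, barriers from the reactant at its lowest located minimum; the geometries come from B3LYP-D3(BJ)/def2-SVP. From M06-2X/def2-TZVP to ωB97M-V/def2-TZVP this step's barrier goes from 12.6 kcal/mol to 9.8 kcal/mol: by -2.8 kcal/mol. Over 80 steps of the class, computed alike, that change has a median of -2.4 kcal/mol; its middle eight tenths run from -3.0 kcal/mol to -1.9 kcal/mol: this step lies inside that span. With the median of the class added, the barrier at M06-2X/def2-TZVP met the one at ωB97M-V/def2-TZVP within 0.6 kcal/mol in eight of ten or more of the counted steps; the same sum and allowance serve for a next step computed alike. Taken as it is, this step's barrier at M06-2X/def2-TZVP misses the one at ωB97M-V/def2-TZVP by 2.8 kcal/mol; adding the median gives 10.2 kcal/mol and leaves 0.4 kcal/mol: within the allowance. This step is one of the 80 steps counted.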